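Question: how high is the barrier of the step below, and on what does that number depend?

In `N#Cc1cccc([C:2]#[N+:4][O-:3])c1`, C2 carries a benzene ring that has a cyano group in the meta position, a triple bond joins C2 to N4, and N4 bears O3; the formal charges are positive on N4 and negative on O3. In `CO[C:9]#[C:6]C`, C9 carries a methoxy group, C6 carries a methyl group, and a triple bond joins the two. On the right stands `CO[c:9]1[o:3][n:4][c:2](-c2cccc(C#N)c2)[c:6]1C`, where O3, N4, C2, C6 and C9 make up one five-membered ring, with the methoxy group on C9, the methyl group on C6 and the cyano-bearing benzene ring on C2. The drawing demands two new bonds: C2-C6 forms and O3-C9 forms. The step drawn here, read from left to right, is a 1,3-dipolar cycloaddition of a nitrile oxide to an alkyne. At the transition state the reacting atoms form a ring of five atoms.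

How high does that saddle point stand? From which starting point is its height counted? How far does the number move with the method, and how far with a surrounding solvent?

Energies are given in electronic energy at ωB97M-V/def2-TZVP//B3LYP-D3(BJ)/def2-SVP in the gas phase and a barrier is counted from the separated molecules, unless something else is named. The step then has a barrier of 15.2 kcal/mol at ωB97M-V/def2-TZVP//B3LYP-D3(BJ)/def2-SVP in the gas phase, in electronic energy, above the separated molecules.

The first variable is the starting point. The separated molecules are one zero; the other is the complex that they form, the minimum at the reactant end of the path. The same saddle point carries a barrier of 21.6 kcal/mol at ωB97M-V/def2-TZVP//B3LYP-D3(BJ)/def2-SVP in the gas phase, in electronic energy, above the complex of the two partners. The gap between the two zeros can also be read at the level of the geometries. Counted from the complex of the two partners the barrier in electronic energy at B3LYP-D3(BJ)/def2-SVP in the gas phase is 8.3 kcal/mol higher than counted from the separated molecules. One caution: in a basis of this size each partner borrows the other's basis functions once the two are close, which lowers the complex and the transition state by a few kcal/mol against the separated molecules (basis-set superposition).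

The second variable is the method, with the geometries held fixed. On the geometries optimised at B3LYP-D3(BJ)/def2-SVP, the saddle point's and those of the minima on both sides, the barrier in electronic energy above the separated molecules in the gas phase comes to 10.4 kcal/mol at B3LYP-D3(BJ)/def2-SVP, 11.3 kcal/mol at PBE0-D3(BJ)/def2-SVP, 15.0 kcal/mol at ωB97X-D/6-311+G(d,p), 17.0 kcal/mol at ωB97X-D/def2-TZVP and 15.2 kcal/mol at ωB97M-V/def2-TZVP. In electronic energy in the gas phase, the change from B3LYP-D3(BJ)/def2-SVP to PBE0-D3(BJ)/def2-SVP//B3LYP-D3(BJ)/def2-SVP moves the barrier, counted from the separated molecules, by 0.9 kcal/mol: the two values count as about the same. Next, in electronic energy in the gas phase, the change from B3LYP-D3(BJ)/def2-SVP to ωB97X-D/6-311+G(d,p)//B3LYP-D3(BJ)/def2-SVP raises the barrier, counted from the separated molecules, by 4.6 kcal/mol. Then, in electronic energy in the gas phase, the change from B3LYP-D3(BJ)/def2-SVP to ωB97X-D/def2-TZVP//B3LYP-D3(BJ)/def2-SVP raises the barrier, counted from the separated molecules, by 6.6 kcal/mol.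

Last comes the medium, with two solvents and two continuum models for each. The barrier, counted from the separated molecules, rises by 2.3 kcal/mol on the way from the gas phase into a conductor-like polarizable continuum model of acetonitrile, at B3LYP-D3(BJ)/def2-SVP, in electronic energy, and the barrier, counted from the separated molecules, rises by 2.9 kcal/mol on the way from the gas phase into the SMD (solvation model based on density) continuum model of acetonitrile, at B3LYP-D3(BJ)/def2-SVP, in electronic energy. Then the second solvent: the barrier, counted from the separated molecules, rises by 1.2 kcal/mol on the way from the gas phase into a conductor-like polarizable continuum model of toluene, at B3LYP-D3(BJ)/def2-SVP, in electronic energy, and the barrier, counted from the separated molecules, rises by 2.5 kcal/mol on the way from the gas phase into the SMD (solvation model based on density) continuum model of toluene, at B3LYP-D3(BJ)/def2-SVP, in electronic energy.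

Where does the step lead? The step shows a -81.5 kcal/mol reaction energy at B3LYP-D3(BJ)/def2-SVP in the gas phase, in electronic energy, between the minima at the two ends of the path. The step has a -88.5 kcal/mol reaction energy at ωB97M-V/def2-TZVP//B3LYP-D3(BJ)/def2-SVP in the gas phase, in electronic energy, between the minima at the two ends of the path.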